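This case can be read a long way from the drawing alone. The step as drawn is `COc1cccc([C:7]#[N+:8][O-:2])c1.C[C:4]#[C:6]Br>>COc1cccc(-[c:7]2[n:8][o:2][c:4](C)[c:6]2Br)c1`. On the left, C7 bears a benzene ring that carries a methoxy group in the meta position. C7 is triply bonded to N8, which holds a formal positive charge, and N8 is bonded to O2, which holds a formal negative charge. The second partner is a short chain: C4 bears a methyl group, C6 bears a bromine atom, and a triple bond joins C4 to C6.

The step drawn here, read from left to right, is a 1,3-dipolar cycloaddition of a nitrile oxide to an alkyne.

The new connections can be read from the two sides of the arrow. C7-C6 forms, joining the carbon that bears the benzene ring to the carbon that bears bromine. O2-C4 forms, joining the oxygen to the carbon that bears the methyl group. The product as drawn holds a five-membered ring. Its atoms are C7, N8, O2, C4 and C6, with N8 between C7 and O2, and neither formal charge remains. C7-N8 and C6-C4, drawn as triple bonds on the left, are ring bonds on the right, and N8-O2 also lies in the ring. The benzene ring stays on C7, the methyl group on C4 and the bromine on C6. No atom is lost from either partner.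

Two conventions apply from here on. Unless something else is named, barriers are counted from the complex of the two partners and given in electronic energy, in the gas phase, at B3LYP-D3(BJ)/def2-SVP. Charges are IAO charges and bond orders are Wiberg bond orders in the IAO basis.

Along the path, the atoms to look at are C7 and C6 on one side and O2 and C4 on the other. 2% of the way along the stretch of the path in which the bonds change, the electronic energy at B3LYP-D3(BJ)/def2-SVP in the gas phase lies 15.1 kcal/mol above the complex of the two partners; C7-C6 measures 2.58 Å (bond order 0.07), O2-C4 measures 2.49 Å (0.07).

How high is the barrier of this step? The calculation finds a barrier that comes to 19.7 kcal/mol in electronic energy above the complex of the two partners at B3LYP-D3(BJ)/def2-SVP in the gas phase. Beside it stands a barrier that comes to 21.6 kcal/mol in electronic energy above the complex of the two partners at ωB97M-V/def2-TZVP//B3LYP-D3(BJ)/def2-SVP in the gas phase.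

Where does the transition state lie? The transition state comes at 24% of the stretch of the path in which the bonds change.

How far have the two forming bonds, C7-C6 and O2-C4, come at that point? At the transition state the two forming bonds stand, on average, at 19% of their change in bond order; under 40% counts as early and over 60% as late, so it is early; the per cent of the stretch measures something else, the place on the way. Along the path the bonds change in one stage.

Attention now returns to C7-C6 and O2-C4. 97% of the way along the stretch of the path in which the bonds change, the electronic energy at B3LYP-D3(BJ)/def2-SVP in the gas phase lies 56.9 kcal/mol below the complex of the two partners; C7-C6 measures 1.50 Å (bond order 1.14), O2-C4 measures 1.47 Å (1.04).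

The path goes on beyond the point at 97% of that stretch: the energy there is still 17.9 kcal/mol above the minimum at the product end of the path. The calculation gives a -74.8 kcal/mol reaction energy in electronic energy between the minima at the two ends of the path at B3LYP-D3(BJ)/def2-SVP in the gas phase.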